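Two bonds have to be made in `CS(=O)(=O)[N:6]=[N+:5]=[N-:4].COC[C:2](C)=[CH2:1]>>COC[C@:2]1(C)[N:6](S(C)(=O)=O)[N:5]=[N:4][CH2:1]1`: N6-C2 and N4-C1. No bond is drawn as breaking. What the drawing shows instead is a loss of double bonds: C2-C1 drops to a single bond, and N6-N5 drops to a single bond as well.

The labels are worth reading off with care. N6 is the azide nitrogen that carries the sulfonyl group, N4 is the terminal nitrogen at the other end of the chain, and N5 stands between them. As drawn, N5 bears a formal positive charge and N4 a formal negative one, and the product shows neither charge. N5-N4 is drawn double on both sides. C1 is the methylene end of the alkene and keeps its two hydrogens. C2 carries a methyl group and a methoxymethyl group, and in the product it is bonded to N6, C1 and the carbons of those two groups. The chain of three nitrogens stays unbroken, and the sulfonyl group stays on N6. The product is a five-membered ring of three nitrogens and two carbons.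

The step drawn here, read from left to right, is a 1,3-dipolar cycloaddition of an azide to an alkene.

The path has a single stage.

Where along this path does the transition state lie? The transition state lies at 38% of the stretch of the path in which the bonds change.

Bond changes are counted here in one way: by bond order is meant the Wiberg bond order in the IAO basis. How far have the bond changes come at the transition state? Judged by how far the bond changes have come at the transition state, 31% on average (under 40% early, over 60% late), the transition state is early; the per cent of the stretch says where it lies on the way, which is another measure.

One convention comes in ahead of any height: energies are given in electronic energy at B3LYP-D3(BJ)/def2-SVP in the gas phase and a barrier is counted from the complex of the two partners, unless something else is named. How high does the transition state stand? The calculation finds a barrier that comes to 19.0 kcal/mol in electronic energy above the complex of the two partners at B3LYP-D3(BJ)/def2-SVP in the gas phase. Beside it stands a barrier that comes to 23.7 kcal/mol in electronic energy above the complex of the two partners at ωB97M-V/def2-TZVP//B3LYP-D3(BJ)/def2-SVP in the gas phase.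

Now the two pairs of atoms that have to join deserve a look, N6 with C2 and N4 with C1. How far apart are they further along the path, and what is the energy there? The point at 49% of the stretch of the path in which the bonds change has an electronic energy at B3LYP-D3(BJ)/def2-SVP in the gas phase of 18.1 kcal/mol above the complex of the two partners, with 2.16 Å for N6-C2 (bond order 0.34), 1.99 Å for N4-C1 (0.52).

The same two pairs, N6 with C2 and N4 with C1, are the ones to look at once more, close to the end of the stretch. The point at 96% of that stretch has an energy of -10.0 kcal/mol, with 1.67 Å for N6-C2 (bond order 0.81), 1.50 Å for N4-C1 (0.98).

The path goes on beyond the point at 96% of that stretch: the energy there is still 11.0 kcal/mol above the minimum at the product end of the path. The step as a whole has a -21.0 kcal/mol reaction energy in electronic energy between the minima at the two ends of the path at B3LYP-D3(BJ)/def2-SVP in the gas phase.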